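`[CH2:2]=[O+:9][O-:8].CC(C)(C)[CH:6]=[CH2:4]>>CC(C)(C)[CH:6]1[CH2:2][O:9][O:8][CH2:4]1`

`[CH2:2]=[O+:9][O-:8].COc1ccccc1[CH:6]=[CH2:4]>>COc1ccccc1[CH:6]1[CH2:2][O:9][O:8][CH2:4]1`

Taken from left to right as drawn, the one reaction is a 1,3-dipolar cycloaddition of a carbonyl oxide to an alkene and so is the other.

The single change between the two structures is the group on C6: a tert-butyl group in the tert-butyl member, a 2-methoxyphenyl group in the 2-methoxyphenyl member. On the left-hand side of each reaction stand two separate molecules: the same carbonyl oxide, with C2 double-bonded to O9 and O9 joined to O8, and an alkene with the double bond C6-C4. O9 carries a positive formal charge and O8 a negative one. On the right-hand side stands one molecule, with a five-membered ring of three carbon atoms and two oxygen atoms and with no formal charges. In both members, C2-C6 forms and O8-C4 forms. C2-O9 drops to a single bond, and C6-C4 drops to a single bond. No bond of the left-hand side is gone altogether. The changed group sits directly on C6, an atom whose bonds change: on the left-hand side on a carbon of the double bond, on the right-hand side on a ring carbon bonded to C2 and C4. In the 2-methoxyphenyl member, a benzene ring carbon is attached to C6, and the methoxy group stands further off, on the neighbouring ring carbon.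

The four reaction energies are electronic energies, computed at B3LYP-D3(BJ)/def2-SVP; the same structures, those optimised in the gas phase, are used in both media; two reaction energies within 1.0 kcal/mol of each other are too close to call; otherwise the more negative one is named as the lower; both reaction energies are defined alike: the difference between the separate, relaxed molecules of the two sides, with the left-hand side subtracted. In the gas phase the tert-butyl member shows a reaction energy of -66.7 kcal/mol, the 2-methoxyphenyl member one of -65.2 kcal/mol: a difference of 1.5 kcal/mol, and the tert-butyl member lies lower. For the reaction energy in a conductor-like polarizable continuum model of toluene the calculation returns -64.8 kcal/mol for the tert-butyl member and -62.7 kcal/mol for the 2-methoxyphenyl member: the tert-butyl member is lower in reaction energy by 2.1 kcal/mol. The difference, the 2-methoxyphenyl member's reaction energy less the tert-butyl member's, is what a formal exchange would cost or give: the 2-methoxyphenyl member's reaction forwards together with the tert-butyl member's backwards. As the medium changes, the tert-butyl member's reaction energy shifts by +1.9 kcal/mol, the 2-methoxyphenyl member's by +2.5 kcal/mol: the difference goes from +1.5 kcal/mol to +2.1 kcal/mol, a change of 0.6 kcal/mol. Within the class (196 counted pairs from 175 reactions), a reaction energy shifts by 2.3 kcal/mol in the median, a difference by 0.3 kcal/mol (sizes only); eight in ten differences change by 0.6 kcal/mol at most; a lower member is named in the gas phase in 136 pairs; in the conductor-like model of toluene that member stays lower in 130, gives way in none, and the call is too close in 6; this pair was itself counted. Given a further pair from this class, take the difference as it stands in the gas phase and use that value in the conductor-like model of toluene: eight pairs out of ten stay within 0.6 kcal/mol; the lower member stays the lower in 130 of 136 pairs that can be ranked; one reaction energy alone shifts by 2.3 kcal/mol in the median, at least double the 0.3 kcal/mol of a difference; the accuracy of the continuum model is not what these counts test. Carried over unchanged, this pair's difference would be off by 0.6 kcal/mol, within the 0.6 kcal/mol allowed; and the tert-butyl member keeps the lower reaction energy from the gas phase to the conductor-like model of toluene.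

How often such an estimate holds was counted on some computed cases of the class; for further cases it may hold less often.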